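`Cl[C:5]#[N+:2][O-:6].O=S(=O)(c1ccc(Cl)cc1)[C:9]#[N:7]`

Both reactions share one partner, the sulfonyl cyanide `O=S(=O)(c1ccc(Cl)cc1)[C:9]#[N:7]`, in which C9 is bonded to sulfur and triply to N7, and the chlorophenyl ring on sulfur plays the same part in each. They also share one reacting unit on the other partner: C5 is triply bonded to N2, which carries the formal positive charge, and N2 is bonded to O6, which carries the formal negative charge. The chloro member is drawn as `Cl[C:5]#[N+:2][O-:6].O=S(=O)(c1ccc(Cl)cc1)[C:9]#[N:7]>>O=S(=O)(c1ccc(Cl)cc1)[c:9]1[o:6][n:2][c:5](Cl)[n:7]1`, and the methyl member as `C[C:5]#[N+:2][O-:6].O=S(=O)(c1ccc(Cl)cc1)[C:9]#[N:7]>>C[c:5]1[n:2][o:6][c:9](S(=O)(=O)c2ccc(Cl)cc2)[n:7]1`. In each, C5-N7 forms and O6-C9 forms. In the product, N2 remains bonded to O6, C5 is doubly bonded to N2, and N7 is doubly bonded to C9.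

The one change is the group on C5: chlorine in `[O-:6][N+:2]#[C:5]Cl` and methyl in `C[C:5]#[N+:2][O-:6]`. The group therefore stands directly on an atom that gains a bond, at one end of the new C5-N7 bond. The other new bond, O6-C9, has neither end on C5: N2 lies between C5 and O6, and N7 lies between C5 and C9 in the product ring.

Two questions are open. What does this exchange on C5 do to the barrier? And how much of it can be seen at the transition state, at C5 itself and beyond it?

Unless something else is named, barriers are counted from the separated molecules and given in electronic energy, in the gas phase, at ωB97M-V/def2-TZVP//B3LYP-D3(BJ)/def2-SVP. In the calculation, going from the methyl member to the chloro member lowers the barrier in electronic energy above the separated molecules at ωB97M-V/def2-TZVP//B3LYP-D3(BJ)/def2-SVP in the gas phase by 1.4 kcal/mol, from 8.8 kcal/mol to 7.4 kcal/mol.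

Both transition states can now be read atom by atom, and the bond orders are of Wiberg's kind, in the IAO basis and the charges are IAO charges, at B3LYP-D3(BJ)/def2-SVP. The changed atom is the place to begin: at C5, the charge on C5 at the transition state of the chloro member, 0.02 e, is more negative than that at the transition state of the methyl member, 0.14 e. At the opposite end of C5-N7, the optimised structures have -0.21 e on N7 at the transition state of the chloro member and -0.23 e on N7 at the transition state of the methyl member.

How does C5-N7 stand beside O6-C9 within each member? C5-N7 and O6-C9 are about equally far along at the transition state of the chloro member, and C5-N7 and O6-C9 are about equally far along at the transition state of the methyl member. Along the whole path, the transition state is early in both members. Turning to O6-C9 and to the evenness of the two bonds, the two members are about the same in the mean share of their change in bond order that the two forming bonds have made, the charge on O6, the charge on C9 and the synchronicity, all at the transition state.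

Where does each step end once the ring has closed? The reaction energy in electronic energy between the separate, relaxed molecules of the two sides at ωB97M-V/def2-TZVP//B3LYP-D3(BJ)/def2-SVP in the gas phase for the chloro member, -70.0 kcal/mol, is lower than that for the methyl member, -62.3 kcal/mol.

For the two barriers once more, the barrier in electronic energy above the separated molecules at B3LYP-D3(BJ)/def2-SVP in the gas phase for the methyl member, 5.1 kcal/mol, is higher than that for the chloro member, 3.3 kcal/mol.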